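Notes for later me, on reading two additions straight off their drawings. The pair is `C[C:6](N)=[O:11].N/[CH:2]=[CH:15]\[OH:1]>>C[C:6](N)([OH:11])[CH:2](N)[CH:15]=[O:1]` and `C[CH-:13][NH+:3]=[O:14].[C-:9]#[O+:8]>>C[CH:13]1[C:9](=[O:8])[O:14][NH:3]1`.

The first reaction gets the opening slot. Two neutral molecules go in. One is an amide, `C[C:6](N)=[O:11]`: the carbonyl carbon C6 carries a methyl group, an amino group and the double-bonded oxygen O11. The other is an enol, `N/[CH:2]=[CH:15]\[OH:1]`: a carbon-carbon double bond between C2 and C15, an amino group on C2, and on C15 the hydroxyl group made of O1 and its hydrogen H1. Two bonds form and one breaks. C6-C2 forms, and it joins the two molecules carbon to carbon. O11-H1 forms and O1-H1 breaks: H1 leaves the enol oxygen and ends on the amide oxygen. Three bonds change their order around these. C15-C2 drops to a single bond. C15-O1 rises to a double bond. C6-O11 drops to a single bond. At the transition state the reacting atoms C6, C2, C15, O1, H1 and O11 form a ring of six. The product is `C[C:6](N)([OH:11])[CH:2](N)[CH:15]=[O:1]`, an open chain. In it C6 is a saturated carbon with four substituents: the methyl group, the amino group, a hydroxyl group made of O11 and the former H1, and C2. C2 keeps its amino group and its hydrogen. C15 is now an aldehyde carbon, with O1 for its carbonyl oxygen. Present at the end and absent at the start: a carbon-carbon link between the two pieces, a hydroxyl group on the former amide carbon, an aldehyde group. Gone: the amide carbonyl group and the enol.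

All barriers here stand at ωB97M-V/def2-TZVP on geometries from B3LYP-D3(BJ)/def2-SVP in the gas phase; each barrier is counted from the separated molecules. A frequency calculation at B3LYP-D3(BJ)/def2-SVP gives the zero-point and thermal terms; the temperature is 298.15 K. For the first reaction, in kcal/mol: 24.4 in electronic energy, 24.7 with zero-point energy, 23.6 as an enthalpy, 38.6 as a free energy (harmonic, 1 atm), 36.4 as a free energy (low modes after Grimme, 1 M).

Now the second reaction. `C[CH-:13][NH+:3]=[O:14]` is drawn with separated formal charges on a chain of three atoms. C13 bears a methyl group, one hydrogen and the negative charge. N3 bears one hydrogen and the positive charge, and it is double-bonded to O14. The partner is carbon monoxide, `[C-:9]#[O+:8]`, drawn with a triple bond, the minus sign on C9 and the plus sign on O8. Two bonds form and none breaks. C13-C9 forms and C9-O14 forms: the one carbon C9 ties onto both ends of the chain C13, N3, O14. N3-O14 drops to a single bond. The triple bond of carbon monoxide is drawn double in the product, a carbonyl group on the ring. At the transition state C13, C9, O14 and N3 form a ring of four, and O8 is the labelled atom outside it. The product `C[CH:13]1[C:9](=[O:8])[O:14][NH:3]1` is a four-membered ring of two carbons, one oxygen and one nitrogen, drawn with no formal charge anywhere. Every hydrogen stays on the atom that held it at the start: three on the methyl group, one on C13, one on N3.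

For the second reaction, in kcal/mol: 28.8 in electronic energy, 30.8 with zero-point energy, 29.5 as an enthalpy, 41.3 as a free energy (harmonic, 1 atm), 39.2 as a free energy (low modes after Grimme, 1 M). At 298.15 K a move of the standard state from 1 atm to 1 M takes 1.9 kcal/mol (RT ln 24.46) off both free-energy barriers: two molecules become one saddle point in each reaction. Apart from the standard state, the last step moves the first reaction's barrier by -0.3 and the second's by -0.2 kcal/mol: the low modes' treatment after Grimme.

Side by side, from the drawings alone. Alike: each makes a new carbon-carbon bond, each turns a multiple bond between carbon and oxygen into one of lower drawn order, each product holds a carbonyl group, and each saddle point has its reacting atoms in a ring. Unlike: six atoms in one ring and four in the other; an open-chain product against a cyclic one; neutral partners against partners drawn with formal charges; a carbonyl carbon with three substituents against a bare carbon monoxide carbon; two amino groups against a single nitrogen inside the reacting chain. Plenty differs, and I keep the list open.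

Read off the drawings, in the first reaction a hydrogen is among the atoms whose bonds form or break, in the second reaction none is; both start from two molecules and end as one. In the calculation, adding zero-point energy moves the first reaction's barrier by +0.3 and the second reaction's by +2.0 kcal/mol: the first reaction's step is the lower by 1.7 kcal/mol. Counting bonds to hydrogen off the drawings gives ten for amide and enol and five for the charged chain and carbon monoxide; the first reaction has ten modes above 2,500 cm-1 in the two separate molecules and nine at the saddle point; the second has five and five; in both the first count equals the number of bonds to hydrogen atoms. O1-H1 breaks and O11-H1 forms on the way to the saddle point, and of the two zero-point steps the modes above 2,500 cm-1 give -5.5 in the first reaction and +0.3 kcal/mol in the second, 5.8 kcal/mol apart, the lower in the first reaction; all other modes together give +5.8 in the first and +1.7 kcal/mol in the second. For the amide-enol addition set against the ring closure, the zero-point step is the lower where a hydrogen is among the atoms whose bonds form or break, as in 72 of 100 pairs of this kind. Next to other hydrogen hand-overs of the same type, +0.3 kcal/mol is the first reaction's zero-point step; the 241 reactions from two molecules, where a hydrogen goes from oxygen to oxygen, have a median of +0.1, with the first tenth at -1.2 and the last at +1.2 kcal/mol: it lies between the two tenths. Likewise for the closure onto carbon monoxide: the second reaction's zero-point step, +2.0 kcal/mol, lies between the first and the last tenth of the 346 reactions from two molecules with no hydrogen among the atoms whose bonds form or break, whose changing bonds close a ring of four: median +1.3, first and last tenth +0.5 and +2.3 kcal/mol. Finally, amide and enol against charged chain and carbon monoxide: the second reaction's barrier is the higher in both: by 4.4 kcal/mol in electronic energy and by 2.8 kcal/mol in free energy (low modes after Grimme, 1 M), a gap narrower by 1.6 kcal/mol.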